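`FC(F)(F)[C:4]#[N+:1][O-:3].CO/[CH:8]=[CH:6]\C>>CO[C@@H:8]1[O:3][N:1]=[C:4](C(F)(F)F)[C@@H:6]1C`

`FC(F)(F)[C:4]#[N+:1][O-:3].C/[CH:6]=[CH:8]\Cl>>C[C@@H:6]1[C:4](C(F)(F)F)=[N:1][O:3][C@@H:8]1Cl`

Read from left to right, both reactions drawn here are of one class: each is a 1,3-dipolar cycloaddition of a nitrile oxide to an alkene.

The single change between the two structures lies on the alkene carbon C8: it carries a methoxy group in the methoxy member and a chlorine atom in the chloro member. The other molecule is the same in both reactions, a nitrile oxide with the chain C4, N1, O3, in which a triple bond joins C4 to N1, N1 bears a formal positive charge, O3 bears a formal negative charge, and C4 carries a trifluoromethyl group. In each alkene, C6 and C8 share the double bond, C6 carries a methyl group, and each of these two carbons has one hydrogen. Two bonds form in both reactions: C4-C6 and O3-C8. As drawn, none breaks. C6-C8 drops to a single bond, and C4-N1 stands as a double bond in the products. The changed group sits directly on a reacting atom: C8 gains the new bond to O3. The products are five-membered rings of O3, N1, C4, C6 and C8. In them C4 bears the trifluoromethyl group, C6 bears the methyl group, and C8 bears O3 along with the methoxy group in the methoxy member and the chlorine atom in the chloro member.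

The numbers compared are electronic energies in the gas phase; for either member a barrier is the height above the separated molecules; no structure is optimised anew for either level: the geometries are those of B3LYP-D3(BJ)/def2-SVP; which barrier is the lower is said only for gaps over 1.0 kcal/mol.

The barriers at M06-2X/def2-TZVP are 9.4 kcal/mol for the methoxy member and 16.1 kcal/mol for the chloro member: the methoxy member has the lower barrier, by 6.7 kcal/mol.

The methoxy member comes to a barrier of 8.1 kcal/mol at ωB97M-V/def2-TZVP, the chloro member to one of 13.9 kcal/mol, a gap of 5.8 kcal/mol with the methoxy member as the lower.

The change from M06-2X/def2-TZVP to ωB97M-V/def2-TZVP moves the methoxy member's barrier by -1.3 kcal/mol and the chloro member's by -2.2 kcal/mol: the gap (the chloro member's barrier less the methoxy member's) goes from +6.7 kcal/mol to +5.8 kcal/mol and so moves by 0.9 kcal/mol.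

Taking the counted pairs of the class together, 865 pairs of 961 reactions, 3.1 kcal/mol is the median size of a barrier's move and 0.2 kcal/mol that of a gap's; eight of ten gaps move by 0.6 kcal/mol or less; of the 479 pairs whose gap is called at M06-2X/def2-TZVP, the order at ωB97M-V/def2-TZVP is the same in 462, the reverse in none and too close to call in 17; the count takes in this pair too.

If a further pair of this class is in question, the gap at ωB97M-V/def2-TZVP is estimated as the gap at M06-2X/def2-TZVP, plus or minus 0.6 kcal/mol in eight cases of ten; the barriers themselves move at least twice as far: 3.1 kcal/mol in the median against 0.2 kcal/mol; how true either level is lies outside these numbers.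

Worked on this pair: a move of 0.9 kcal/mol, beyond the allowance of 0.6 kcal/mol; the pair's order holds: the methoxy member has the lower barrier at M06-2X/def2-TZVP and at ωB97M-V/def2-TZVP.

How often such an estimate holds was counted on some computed cases of the class; for further cases it may hold less often.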